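`C/[CH:5]=[C:1](\C(N)=O)[O:3][C:8](=O)O`

The bonds that have to be made and broken lie among the labelled atoms C1, O3, C5 and C8 of `C/[CH:5]=[C:1](\C(N)=O)[O:3][C:8](=O)O>>C[CH:5]([C:8](=O)O)[C:1](C(N)=O)=[O:3]`. A carbon-carbon bond forms, a carbon-oxygen bond breaks, a carbon-oxygen single bond becomes a double bond and a carbon-carbon double bond becomes a single bond: this step and the other members of its class, steps that start from one molecule, taken from a public data set and computed anew, share this pattern of bonds. Of a structure only the changing bonds, and which of them have an atom in common, decide on membership; 10 non-hydrogen atoms is the largest member's size. The reactant is a single open-chain molecule, a monoester of carbonic acid in which the ester oxygen O3 stands on a carbon of a carbon-carbon double bond. That carbon is C1, which carries O3, a primary amide group and the double bond to C5. C5 carries one hydrogen and a methyl group. O3 links C1 to C8, the carbonyl carbon of the carbonate unit, and C8 also bears a doubly bonded oxygen and a hydroxyl group. In the reactant C8 is bonded to three oxygens and to no carbon, and C1 and O3 stand between it and C5 along the chain. In the step, C5-C8 forms and C8-O3 breaks, and C8 exchanges its bond to O3 for a bond to C5. In the same step C1-O3 rises to a double bond and C5-C1 drops to a single bond. At the saddle point the reacting atoms C5, C1, O3 and C8 form a ring of four atoms. Reactant and product are isomers. New in the product are a ketone carbonyl group at C1, with O3 as its oxygen, and a carboxylic acid group on C5, with C8 as its carbon. C5 now bears a hydrogen, a methyl group, C1 and C8, and C1 bears O3, C5 and the amide carbon. B3LYP-D3(BJ)/def2-SVP for energies, geometries and harmonic frequencies alike, an ideal gas at 298.15 K and 1 atm; in this class one molecule passes through the saddle point, and barriers count from the minimum at the reactant end of the path. The Gibbs free energy of activation is the electronic barrier plus the changes in zero-point energy and thermal enthalpy, plus the entropy term, which is minus the temperature times the change in entropy. This step has an electronic barrier of 56.4 kcal/mol; in free energy it stands at 54.4 kcal/mol: a correction of -2.0 kcal/mol. -1.8 kcal/mol is the median correction over 79 of the class's steps, and -3.5 kcal/mol to -0.3 kcal/mol holds four in five of them; the step told here lies inside that range. With only the electronic barrier of a further step in hand: take off 1.8 kcal/mol, keep 1.7 kcal/mol as margin; at least four of five counted steps lay inside. For this step the median correction gives 54.6 kcal/mol, the computed barrier 54.4 kcal/mol: a gap of 0.2 kcal/mol, inside the margin.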